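Notes to self on one step. What the forecaster could see: the drawn structures, the bonds that change, the level, the medium and the question put to it. What it could not see: any number from the calculation. So I start where it started, with the drawing.

The step as drawn: `CC[C:3](CC#N)([CH2:2]C)[S@:1](C)=[O:9]>>CC/[C:3](CC#N)=[CH:2]/C.C[S:1][OH:9]`.

As drawn, from left to right, this step is a sulfoxide syn elimination.

Reading the labels on the left, C3 carries no hydrogen. Its four neighbours are S1, C2, a second ethyl group and a cyanomethyl arm. C2 is the methylene carbon of one ethyl arm and holds H2. S1 carries a methyl group and O9. On the right, S1 keeps its methyl group and O9, and the former H2 now sits on O9. The other product is an alkene, and the cyano group stays on its arm, one carbon away from C3. One bond forms and two break: H2-O9 forms, H2-C2 breaks and C3-S1 breaks. C2-C3 rises to a double bond, and S1-O9 drops to a single bond.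

The forecaster pictured O9 as an internal base taking H2 from C2 in one motion with the loss of C3-S1. The forecaster thought a fully substituted C3 should weaken C3-S1 and should lower the barrier against a primary or secondary case. It reasoned that the trisubstituted alkene should steady the forming double bond. It judged that the cyano group should act through a mild inductive pull alone. The forecaster inferred a figure for the barrier from these points. The forecaster expected a strongly stretched C3-S1 bond at the transition state. It expected H2-C2 to be only moderately elongated. It pictured H2 somewhere between C2 and O9. The forecaster concluded that the transition state should lie near the centre of the path.

Now the calculation, one bond at a time, with lengths to begin with. In the optimised structures I note H2-C2 measuring 1.10 Å at the reactant end of the path and H2-C2 measuring 1.29 Å at the transition state. The forecast of 1.35 Å for H2-C2 was 0.06 Å too long, which counts as a hit. On the oxygen side, the new bond shows H2-O9 measuring 1.33 Å and H2-O9 measuring 0.98 Å at the product end of the path. The sulfur side comes next, where the computed path has C3-S1 measuring 1.92 Å at the reactant end of the path and C3-S1 measuring 2.51 Å at the transition state. The forecast of 2.30 Å for C3-S1 was 0.21 Å too short.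

Lengths say where the atoms are. For how much bonding is there, I want bond orders. Charges are IAO charges and bond orders are Wiberg bond orders in the IAO basis, at B3LYP-D3(BJ)/def2-SVP. The two bonds to the moving hydrogen carry a bond order of 0.51 for H2-C2 at the transition state and a bond order of 0.37 for H2-O9. The bond to sulfur carries a bond order of 0.36 for C3-S1, and the bond between the two carbons carries a bond order of 1.31 for C2-C3. The bond order of C3-S1 at the transition state, 0.36, is smaller than that of H2-C2, 0.51.

Progress is a separate question from the raw bond orders, so I write it down as well. For the two bonds to the moving hydrogen, H2-C2 stands at 47% of its change in bond order at the transition state and H2-O9 stands at 45% of its change in bond order. At the transition state, H2-C2 and H2-O9 are about equally far along. On the sulfur side, C3-S1 stands at 55% of its change in bond order at the transition state. On average the three forming and breaking bonds stand at 49% of their change in bond order. Now the overall look of the path. The blind forecast that the transition state would be central holds: this is a central transition state. The path runs in one stage.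

Charges next, each atom beside its own reactant value. Sulfur shows S1 with a charge of 0.99 e at the reactant end of the path and S1 with a charge of 0.60 e at the transition state. Oxygen shows O9 with a charge of -0.87 e at the reactant end of the path and O9 with a charge of -0.70 e at the transition state. The moving hydrogen has H2 with a charge of 0.12 e at the reactant end of the path and H2 with a charge of 0.23 e at the transition state. At the carbon that gives up the hydrogen I find C2 with a charge of -0.24 e at the reactant end of the path and C2 with a charge of -0.27 e at the transition state. At the carbon that gives up the sulfur I find C3 with a charge of -0.06 e at the reactant end of the path and C3 with a charge of 0.06 e at the transition state.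

Last come the energies. Unless the sentence names something else, read every energy as electronic energy at B3LYP-D3(BJ)/def2-TZVP on geometries from B3LYP-D3(BJ)/def2-SVP in the gas phase and every barrier as measured from the reactant at its lowest located minimum. Between the two sides of the equation the calculation has a 13.7 kcal/mol reaction energy between the separate, relaxed molecules of the two sides, in electronic energy at B3LYP-D3(BJ)/def2-TZVP//B3LYP-D3(BJ)/def2-SVP in the gas phase. For the climb itself it has a barrier of 27.2 kcal/mol above the reactant at its lowest located minimum, in electronic energy at B3LYP-D3(BJ)/def2-TZVP//B3LYP-D3(BJ)/def2-SVP in the gas phase. The blind forecast of 26.0 kcal/mol for the barrier in electronic energy above the reactant at its lowest located minimum at B3LYP-D3(BJ)/def2-TZVP//B3LYP-D3(BJ)/def2-SVP in the gas phase was 1.2 kcal/mol too low, which counts as a hit.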